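`C/[CH:8]=[C:6](/O)[CH:1]=O`

The question is what barrier the hydrogen shift from C1 to C8 has in two kinds of calculation on one set of geometries, where that places the step among its class, and what to allow for on a next step of the class.

In the step `C/[CH:8]=[C:6](/O)[CH:1]=O>>C[CH2:8][C:6](O)=[C:1]=O`, a hydroxyl group sits on C6, next to the aldehyde carbon C1, and a methyl group sits on C8.

The bonds that change in this step: a carbon-hydrogen bond forms, a carbon-hydrogen bond breaks, a carbon-carbon single bond becomes a double bond and a carbon-carbon double bond becomes a single bond; the members of its class, steps that start from one molecule, drawn from a public data set and recomputed here, share this pattern.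

The class takes in which changing bonds share an atom and leaves out all else in a structure; in size the members go up to 8 non-hydrogen atoms.

The reactant is an unsaturated aldehyde with a chain of four carbons: the methyl carbon, C8, C6 and C1. Besides its methyl group, C8 bears one hydrogen and is joined to C6 by a double bond, and C1 bears the aldehyde oxygen and H1. The C1-H1 bond breaks and the C8-H1 bond forms, between two carbons that are each attached to C6 and are not bonded to each other. C6-C1 rises to a double bond and C6-C8 drops to a single bond. At the transition state the reacting atoms C1, C6, C8 and H1 form a ring of four atoms. New in the product `C[CH2:8][C:6](O)=[C:1]=O` is a ketene: C1 bears a double bond to its oxygen and a double bond to C6, and C8 is now the methylene carbon of an ethyl group on C6, with H1 as one of its two hydrogens.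

Counted from the minimum at the reactant end of the path: electronic energies, gas phase, geometries from B3LYP-D3(BJ)/def2-SVP throughout.

This step's barrier is 74.3 kcal/mol at B3LYP/def2-SVP and 74.4 kcal/mol at B3LYP-D3(BJ)/def2-SVP: it moves by +0.1 kcal/mol.

For that change the class's median is -0.1 kcal/mol over 194 steps computed alike; eight of ten lie between -0.6 kcal/mol and +0.3 kcal/mol; this step lies inside that span.

In the median the class hardly moves, by -0.1 kcal/mol: what matters is the allowance; the barrier at B3LYP-D3(BJ)/def2-SVP of a next step computed alike is estimated by its barrier at B3LYP/def2-SVP with the class's median added, give or take 0.5 kcal/mol: in the class itself that held for eight of ten or more of the steps.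

With nothing added this step's barriers at B3LYP/def2-SVP and at B3LYP-D3(BJ)/def2-SVP lie 0.1 kcal/mol apart; adding the median gives 74.2 kcal/mol and leaves 0.2 kcal/mol: within the allowance; here the barrier at B3LYP/def2-SVP taken as it is lies nearer than the sum.

This step belongs to the 194 steps counted.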